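For the reaction `Cl[C:5]1=[CH:1]C[CH:6]=[CH:8]1.O=C/[CH:9]=[CH:2]/Cl>>O=C[C@@H:9]1[C@H:6]2C[C@H:1]([C:5](Cl)=[CH:8]2)[C@H:2]1Cl`, which bonds change between the labelled atoms, and what do two kinds of calculation on one set of geometries give for its barrier?

Chlorine sits on C5, an inner carbon of the diene `Cl[C:5]1=[CH:1]C[CH:6]=[CH:8]1`, and the neighbouring terminus C1 bears one hydrogen; the other terminus, C6, also bears one hydrogen, and its neighbour C8 carries one hydrogen and no other group. In the second molecule, `O=C/[CH:9]=[CH:2]/Cl`, the double bond between C2 and C9 carries chlorine on C2 and a formyl group on C9, and these two groups stand trans across it as drawn.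

As drawn, from left to right, this step is a Diels-Alder reaction.

In the five-membered ring of the diene, a methylene group links C1 and C6. Two bonds form: C1-C2 joins the terminus beside the chlorine-bearing C5 to the carbon that carries chlorine, and C6-C9 joins the other terminus to the carbon that carries the formyl group. C1-C5 drops to a single bond, C8-C6 drops to a single bond and C2-C9 drops to a single bond. C5-C8, single as drawn in the diene, rises to a double bond. The transition state is endo, with the formyl group s-cis to the C2-C9 double bond, and the reacting atoms form a ring of six atoms there. The product `O=C[C@H:9]1[C@H:2](Cl)[C@@H:1]2C[C@H:6]1[CH:8]=[C:5]2Cl` is bicyclic: the new ring runs through C1, C2, C9, C6, C8 and C5, the methylene group bridges C1 and C6, chlorine stands on C2 and on C5, and the formyl group stands on C9.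

Gas phase, electronic energies, barriers from the separated molecules; the geometries come from B3LYP-D3(BJ)/def2-SVP. This step's barrier reads 6.5 kcal/mol at B3LYP-D3(BJ)/def2-SVP and 11.6 kcal/mol at B3LYP-D3(BJ)/def2-TZVP, a move by +5.1 kcal/mol. For that change the class's median is +4.1 kcal/mol over 3,831 steps computed alike; eight of ten lie between +3.3 kcal/mol and +5.1 kcal/mol; this step lies at the upper edge of that span. A next step of this class computed alike: its barrier at B3LYP-D3(BJ)/def2-SVP plus the class's median, give or take 1.0 kcal/mol, is what to expect at B3LYP-D3(BJ)/def2-TZVP: it held in eight of ten or more of these steps. Tried on this step: 10.6 kcal/mol expected, 11.6 kcal/mol found at B3LYP-D3(BJ)/def2-TZVP: off by 1.0 kcal/mol, inside the allowance.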